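Draw the two imines side by side: `FC(F)(F)/[N:3]=[CH:5]/c1ccccc1` and `N#CC/[N:3]=[CH:5]/c1ccccc1`. Each has a phenyl group on C5 and a double bond from C5 to N3, and each meets the same five-membered ring, `c1ccoc1`. The reactions as drawn are `o1[cH:2][cH:8][cH:9][cH:4]1.FC(F)(F)/[N:3]=[CH:5]/c1ccccc1>>FC(F)(F)[N:3]1[C@H:4]2O[C@H:2]([CH:8]=[CH:9]2)[C@H:5]1c1ccccc1` for the trifluoromethyl member and `o1[cH:2][cH:8][cH:9][cH:4]1.N#CC/[N:3]=[CH:5]/c1ccccc1>>N#CC[N:3]1[C@H:4]2O[C@H:2]([CH:8]=[CH:9]2)[C@H:5]1c1ccccc1` for the cyanomethyl member. Two bonds form, C2-C5 and C4-N3, while C5-N3 drops to a single bond and C8-C9 rises to a double bond. The one thing that differs is the group on N3, an atom that gains a bond in this step. In the trifluoromethyl member the carbon bearing three fluorines sits right on N3, and in the cyanomethyl member a methylene stands between N3 and the cyano group.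

One would expect anything that makes the imine a stronger acceptor to lower the barrier. The forecaster reasoned that a trifluoromethyl group attached straight to N3 would pull hard on that nitrogen and would ease the negative charge gathering there. The forecaster judged that a cyano group one methylene away would pull more weakly on N3. The forecaster expected the trifluoromethyl member to have the lower barrier, and it guessed the size of the gap as well.

Energies are given in electronic energy at ωB97M-V/def2-TZVP//B3LYP-D3(BJ)/def2-SVP in the gas phase and a barrier is counted from the separated molecules, unless something else is named. The blind forecast that the trifluoromethyl member would have the lower barrier holds: the barrier in electronic energy above the separated molecules at ωB97M-V/def2-TZVP//B3LYP-D3(BJ)/def2-SVP in the gas phase for the trifluoromethyl member, 22.1 kcal/mol, is lower than that for the cyanomethyl member, 26.9 kcal/mol. On the size of the gap, the blind forecast of 3.0 kcal/mol for the gap by which the trifluoromethyl member would lie below the other, both barriers taken in electronic energy above the separated molecules at ωB97M-V/def2-TZVP//B3LYP-D3(BJ)/def2-SVP in the gas phase, came out 1.8 kcal/mol too small, which counts as a hit. For the swap on N3, the barrier in electronic energy above the separated molecules at ωB97M-V/def2-TZVP//B3LYP-D3(BJ)/def2-SVP in the gas phase of the cyanomethyl member lies 4.8 kcal/mol above that of the trifluoromethyl member.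

Now the transition state, taken one new bond at a time. The group was changed on N3, and the bond closing on that atom is the place to start. At that bond, C4-N3 at the transition state of the trifluoromethyl member, 2.05 Å, is longer than that bond at the transition state of the cyanomethyl member, 1.89 Å. The other new bond joins C5 to C2 of the ring. There, C2-C5 at the transition state of the trifluoromethyl member, 1.95 Å, is shorter than that bond at the transition state of the cyanomethyl member, 2.08 Å. As for where each saddle point sits on the path, the transition state is central in both members.

Charges come next. By bond order is meant the Wiberg bond order in the IAO basis, by charge the IAO charge, at B3LYP-D3(BJ)/def2-SVP. On the nitrogen that carries the changed group, the charge on N3 at the transition state of the trifluoromethyl member, -0.37 e, is more negative than that at the transition state of the cyanomethyl member, -0.29 e. At the two ring carbons that take the new bonds, the two members are about the same in the charge on C2 and the charge on C4, all at the transition state.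

At the product end, the reaction energy in electronic energy between the separate, relaxed molecules of the two sides at ωB97M-V/def2-TZVP//B3LYP-D3(BJ)/def2-SVP in the gas phase for the cyanomethyl member, -0.3 kcal/mol, is higher than that for the trifluoromethyl member, -2.6 kcal/mol. For a second look at the barriers, the barrier in electronic energy above the separated molecules at B3LYP-D3(BJ)/def2-SVP in the gas phase for the trifluoromethyl member, 20.8 kcal/mol, is lower than that for the cyanomethyl member, 24.5 kcal/mol.

Does the C2-C5 distance at the transition state go along with the barrier in this pair?

In this pair the lower barrier in electronic energy above the separated molecules at ωB97M-V/def2-TZVP//B3LYP-D3(BJ)/def2-SVP in the gas phase goes with the shorter C2-C5 distance at the transition state.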